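How does this furan-bearing bicyclic compound shed its saturated bridge, and how high is the climb along the way?

Here is the step as drawn: `c1coc([C@@:4]23[CH:10]=[CH:9][C@@H:1]([CH:8]=[CH:2]2)[CH2:5][CH2:6]3)c1>>c1coc(-[c:4]2[cH:10][cH:9][cH:1][cH:8][cH:2]2)c1.[CH2:5]=[CH2:6]`. The furan ring sits on the bridgehead C4, and a lone hydrogen sits on the other bridgehead, C1. C6 is bonded to C4, C5 is bonded to C1, and C5 and C6 are the two carbons of the saturated bridge. C4-C6 and C1-C5 break. C5 and C6 leave as the alkene, and C1, C2, C4, C8, C9 and C10 make up the new arene ring, which keeps the furan ring on C4. As drawn, from left to right, this step is a retro-Diels-Alder loss of an alkene from a bicyclooctadiene to an arene.

The forecaster reasoned that the gain of the arene ring would release much energy, so the transition state should come early. The forecaster argued that conjugation with the furan ring should ease the stretching of C4-C6, so that bond should lengthen ahead of C1-C5. It reasoned that both bonds would have to weaken before the new ring could profit, and it concluded that the path should run in one stage through one transition state. The forecaster thought that two carbon-carbon single bonds in a cyclic array would still cost energy to break, and it thought that the furan ring should lower the barrier.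

For the walk along the path, unless something else is named, an energy here is an electronic energy at B3LYP-D3(BJ)/def2-SVP in the gas phase, and a barrier is counted from the minimum at the reactant end of the path. By bond order is meant the Wiberg bond order in the IAO basis, by charge the IAO charge.

Begin with C4-C6 and C1-C5. 3% into the stretch of the path in which the bonds change, the electronic energy at B3LYP-D3(BJ)/def2-SVP in the gas phase stands at 5.6 kcal/mol above the minimum at the reactant end of the path; C4-C6 is 1.77 Å long (bond order 0.84), C1-C5 is 1.63 Å long (0.92).

Where does the transition state lie? The transition state lies at 44% of the stretch of the path in which the bonds change. The blind forecast that the transition state would be early does not hold: judged by how far the bond changes have come, the transition state is central.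

Do C4-C6 and C1-C5 change together or one after the other? C4-C6 is half changed at 41% of the stretch of the path in which the bonds change; C1-C5 is half changed at 47% of that stretch. The blind forecast that C4-C6 would change before C1-C5 along the path has the numbers leaning for it: they put C4-C6 ahead, though not by enough on every measure for a firm call.

How high is the climb to that point? The climb comes out as a 24.7 kcal/mol barrier in electronic energy above the minimum at the reactant end of the path at B3LYP-D3(BJ)/def2-SVP in the gas phase. Beside it stands a 32.6 kcal/mol barrier in electronic energy above the minimum at the reactant end of the path at ωB97M-V/def2-TZVP//B3LYP-D3(BJ)/def2-SVP in the gas phase. On the height of the climb, the blind forecast of 38.0 kcal/mol for the barrier in electronic energy above the minimum at the reactant end of the path at B3LYP-D3(BJ)/def2-SVP in the gas phase lies 13.3 kcal/mol over the calculated value. As for the shape of the path, the blind forecast that the path would run in one stage holds: the path has a single stage.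

Now return to C4-C6 and C1-C5. 44% into the stretch of the path in which the bonds change, the electronic energy at B3LYP-D3(BJ)/def2-SVP in the gas phase stands at 24.7 kcal/mol above the minimum at the reactant end of the path; C4-C6 is 2.16 Å long (bond order 0.43), C1-C5 is 2.01 Å long (0.53). The point at 44% of that stretch is not the path's end: its energy stands 36.3 kcal/mol above the minimum at the product end of the path. The calculation finds a reaction energy in electronic energy between the minima at the two ends of the path at B3LYP-D3(BJ)/def2-SVP in the gas phase that comes to -11.6 kcal/mol. This step's reaction energy is better taken from ωB97M-V/def2-TZVP, which on the same geometries gives -4.4 kcal/mol.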